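The reacting centre of `[CH3:1][CH2:5][Se@:6](=[O:3])c1ccc(F)cc1` is the selenium atom Se6, which carries three groups as drawn: the oxygen atom O3 on a double bond, an ethyl group attached through its methylene carbon C5, and a benzene ring with fluorine at the position para to selenium. The ethyl group ends in the methyl carbon C1, and one of the three hydrogens on that carbon is named H1. The labelled equation is `Fc1ccc([Se@:6]([CH2:5][CH3:1])=[O:3])cc1>>[CH2:1]=[CH2:5].Fc1ccc([Se:6][OH:3])cc1`. As drawn, from left to right, this step is a selenoxide syn elimination.

The reactant is a single neutral molecule, and its drawing shows no formal charges. The drawing fixes a configuration at Se6. O3 bears no hydrogen, and selenium is its one neighbour. C5 stands between Se6 and C1 and bears two hydrogens of its own. Read along the bonds of the reactant, the named atoms form the chain O3, Se6, C5, C1, H1, with the two ends of that chain being the atoms that become bonded to each other. Two bonds break: H1-C1 and C5-Se6. The second of these detaches the two-carbon unit from selenium. The benzene ring, its fluorine and the bond from selenium to the ring appear unchanged on both sides of the equation, as do the remaining hydrogens on C1 and C5.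

One molecule gives two. One bond forms, H1-O3, and C1-C5 rises to a double bond. The two-carbon product is ethene, `[CH2:1]=[CH2:5]`, in which C1 and C5 each bear two hydrogens. The selenium product is the selenenic acid `[OH:3][Se:6]c1ccc(F)cc1`: O3 now bears the former H1 and is singly bonded to selenium, and Se6 has two neighbours, O3 and the ring, with no configuration drawn.

Both barriers count from the reactant at its lowest located minimum, at B3LYP-D3(BJ)/def2-SVP, with geometries and harmonic frequencies of that level, as an ideal gas at 298.15 K and 1 atm; in this class one molecule passes through the saddle point. The Gibbs free energy of activation is the electronic barrier plus the changes in zero-point energy and thermal enthalpy, plus the entropy term, which is minus the temperature times the change in entropy. A correction of -3.2 kcal/mol leads from 19.1 kcal/mol in electronic energy to 15.9 kcal/mol in free energy. Four in five of 69 counted reactions of the class show a correction from -4.3 kcal/mol to -3.0 kcal/mol, median -3.6 kcal/mol; here it lies inside that range. What to try on a further reaction of the class: take off 3.6 kcal/mol, allow a margin of 0.7 kcal/mol; at least four cases in five stayed inside that. What the median correction gives here, 15.5 kcal/mol, misses the computed 15.9 kcal/mol by 0.4 kcal/mol: inside the margin.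

How often such an estimate holds was counted on some computed cases of the class; for further cases it may hold less often.

This step's electronic barrier is better taken from ωB97M-V/def2-TZVP, which on the same geometries gives 26.9 kcal/mol.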